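What does the barrier of this step come to in two kinds of calculation, and what do I allow for on a next step of its kind?

Begin with what sits on the reacting atoms in `CCO[C:6](OCC)=[C:8]=O.C[C:9]#[CH:3]>>CCO[C:6]1(OCC)[C:8](=O)[CH:3]=[C:9]1C`: two ethoxy groups on C6, an oxygen on C8, a methyl group on C9 and a hydrogen on C3. As drawn, from left to right, this step is a [2+2] cycloaddition of a ketene with an alkyne to a cyclobutenone.

Now take the two molecules in turn. The one on the left is diethoxyketene, `CCO[C:6](=[C:8]=O)OCC`. Its C6 bears the two ethoxy groups and is joined by a double bond to C8, and C8 carries a second double bond, to its oxygen, so C8 has no further substituent. The partner is propyne, `[CH:3]#[C:9]C`, an alkyne of three carbons. C9 is the inner carbon of the triple bond and bears the methyl group, while C3 is the terminal carbon and bears the hydrogen.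

Next come the bonds. Two bonds form, and each joins a ketene carbon to an alkyne carbon. C6-C9 is a new bond from the carbon with the two ethoxy groups to the carbon with the methyl group. C8-C3 is a new bond from the carbonyl carbon to the carbon with the hydrogen. C6-C8 drops to a single bond. C3-C9, a triple bond in the alkyne, stands as a double bond in the product. New in `CCO[C:6]1(OCC)[C:8](=O)[CH:3]=[C:9]1C` is a ring of four carbons, with both ethoxy groups on the saturated ring carbon C6 and a ketone at C8.

Gas phase, electronic energies, barriers from the separated molecules; the geometries come from B3LYP-D3(BJ)/def2-SVP. This step's barrier is 11.6 kcal/mol at M06-2X/def2-TZVP and 12.2 kcal/mol at ωB97M-V/def2-TZVP: it moves by +0.6 kcal/mol. Eight of ten of the 51 steps of its class computed alike show a move between -1.4 kcal/mol and +0.3 kcal/mol, with a median of -0.8 kcal/mol: this step lies over the upper end of that span. The barrier at M06-2X/def2-TZVP with the class's median added came within 1.1 kcal/mol of the barrier at ωB97M-V/def2-TZVP in eight of ten or more of these steps: allow for as much on a next step of the class. This step's own sum, 10.8 kcal/mol, misses its barrier at ωB97M-V/def2-TZVP by 1.4 kcal/mol: more than the allowance; taken as it is, the barrier at M06-2X/def2-TZVP misses that at ωB97M-V/def2-TZVP by 0.6 kcal/mol; this step is itself among the 51 steps counted.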